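Study notes, one step. What the forecaster could see: the structures, which bonds change, the level and the medium. What it could not see: any number from the calculation.

The step as drawn: `COc1ccc([C:2]2=[C:8](C(F)(F)F)[CH2:5][O:3][C:7](=O)[CH2:9]2)cc1>>COc1ccc([C:2]([C:8](C(F)(F)F)=[CH2:5])=[CH2:9])cc1.O=[C:7]=[O:3]`

As drawn, from left to right, this step is a retro-hetero-Diels-Alder loss of carbon dioxide from a 3,6-dihydro-2-pyranone to a diene.

Reading the reactant: the ring has six members, one of them an oxygen. C2 carries the para-methoxyphenyl group and C8 carries the trifluoromethyl group, and these two atoms share the ring double bond. C5 is a methylene joined to O3, and C9 is a methylene joined to C2 and to the carbonyl carbon C7. All six ring bonds change in this step. C9-C7 and C5-O3 break. C2-C8 drops to a single bond, C9-C2 and C8-C5 rise to double bonds, and O3-C7 rises to a double bond. The product diene keeps both substituents, with C9 and C5 as its methylene ends, and C7 and O3 leave in carbon dioxide.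

The forecaster pictured a process with no charged intermediate. It reasoned that the barrier would be governed by how much the two breaking bonds had to stretch before the pi systems of the diene and carbon dioxide could compensate. It expected the para-methoxyphenyl group on C2 to lower the barrier somewhat by conjugating with the diene being born. It expected the trifluoromethyl group on C8 to work against that in a small way. The forecaster judged that losing carbon dioxide would be intrinsically demanding.

The forecaster expected C9 to gain aryl-stabilized character as C9-C7 loosened, a mistaken premise, since C9 is allylic, not benzylic, and a charge or radical there cannot spread into the aryl group on C2. It expected C9-C7 to be the more advanced bond at the transition state and C5-O3 to lag slightly. The forecaster reasoned that C9-C7 should be the longer of the two there. It expected the step to be roughly thermoneutral in enthalpy. It reasoned that diene conjugation and the very stable carbon dioxide would repay the two broken bonds. The transition state should then sit about midway.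

Now the calculation. The level is ωB97M-V/def2-TZVP//B3LYP-D3(BJ)/def2-SVP in the gas phase and the energies are given in enthalpy, unless something else is named; a barrier is counted from the minimum at the reactant end of the path.

How high is the step? The calculation gives a 40.6 kcal/mol barrier in enthalpy above the minimum at the reactant end of the path at ωB97M-V/def2-TZVP//B3LYP-D3(BJ)/def2-SVP in the gas phase. The blind forecast of 41.0 kcal/mol for the barrier in enthalpy above the minimum at the reactant end of the path at ωB97M-V/def2-TZVP//B3LYP-D3(BJ)/def2-SVP in the gas phase came out 0.4 kcal/mol too high, which counts as a hit.

Next, the carbon-carbon bond in the ring. The optimised structures have a C9-C7 distance of 1.52 Å at the reactant end of the path and a C9-C7 distance of 1.73 Å at the transition state. The forecast of 2.20 Å for C9-C7 came out 0.47 Å too long.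

The ring oxygen's bond to the methylene comes next, with a C5-O3 distance of 1.43 Å at the reactant end of the path and a C5-O3 distance of 2.25 Å at the transition state. The forecast of 2.00 Å for C5-O3 came out 0.25 Å too short.

The path runs in one stage.

Bond orders and charges are the remaining questions, and charges are IAO charges and bond orders are Wiberg bond orders in the IAO basis, at B3LYP-D3(BJ)/def2-SVP. The two breaking bonds show a C9-C7 bond order of 0.66 at the transition state and a C5-O3 bond order of 0.24. Around the rest of the ring stand a C9-C2 bond order of 1.24, a C8-C5 bond order of 1.55 and an O3-C7 bond order of 1.51. The old ring double bond shows a C2-C8 bond order of 1.27.

For the charges, the ring oxygen appears as O3 with a charge of -0.33 e at the reactant end of the path and O3 with a charge of -0.45 e at the transition state. The methylene end appears as C5 with a charge of -0.06 e at the reactant end of the path and C5 with a charge of -0.11 e at the transition state.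

How far have the breaking bonds come? C9-C7 has covered 32% of the way to its product bond order, while C5-O3 has covered 74% of the way to its product bond order. The forecast that C9-C7 would be the more advanced and the longer of the two does not hold. The two breaking bonds have made 53% of their change in bond order on average. The blind forecast that the transition state would be central holds: this is a central transition state.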